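How far does the barrier of this step differ from level to level?

Let us read the drawing before any energy: `Clc1cccc(C[C:8]#[CH:1])c1.C1CO[BH:5]O1>>Clc1cccc(C/[CH:8]=[CH:1]/[B:5]2OCCO2)c1`. On the left, C1 is the end carbon of the triple bond and carries one hydrogen. C8 is the inner carbon of that bond, and it bears a methylene group leading to a benzene ring with a chlorine atom in the meta position. The other molecule is a five-membered ring of one boron, two oxygens and two carbons. Both oxygens of that ring are bonded to B5, and B5 also carries H5. On the right, C1-B5 and C8-H5 are new bonds, B5-H5 is lost, and C1-C8 is drawn double. As drawn, from left to right, this step is a hydroboration of an alkyne by a free monomeric borane, boron and hydrogen adding to one side over four centres.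

The saddle point and the minima on both sides were optimised at B3LYP-D3(BJ)/def2-SVP, and every other level is a single point on those structures. What is open? How far does each other level shift the barrier, and which way? What barrier stands at each level? What reaction energy?

Here the level is B3LYP-D3(BJ)/def2-SVP in the gas phase, energies are told in electronic energy and a barrier is measured from the separated molecules, save where something else is named.

Take the shifts in turn, beginning with the level that has the same functional and another basis set: going from B3LYP-D3(BJ)/def2-SVP to B3LYP-D3(BJ)/6-31G(d)//B3LYP-D3(BJ)/def2-SVP, in electronic energy in the gas phase, raises the barrier, counted from the separated molecules, by 2.0 kcal/mol. Two levels then keep the basis set of the geometry and take another functional. For the first of them, going from B3LYP-D3(BJ)/def2-SVP to PBE0-D3(BJ)/def2-SVP//B3LYP-D3(BJ)/def2-SVP, in electronic energy in the gas phase, lowers the barrier, counted from the separated molecules, by 6.4 kcal/mol. For the second, going from B3LYP-D3(BJ)/def2-SVP to ωB97X-D/def2-SVP//B3LYP-D3(BJ)/def2-SVP, in electronic energy in the gas phase, lowers the barrier, counted from the separated molecules, by 1.5 kcal/mol. The last two levels differ in both functional and basis set. Here the first case is this: going from B3LYP-D3(BJ)/def2-SVP to M06-2X/6-311+G(d,p)//B3LYP-D3(BJ)/def2-SVP, in electronic energy in the gas phase, raises the barrier, counted from the separated molecules, by 2.7 kcal/mol. In the second case, going from B3LYP-D3(BJ)/def2-SVP to ωB97M-V/def2-TZVP//B3LYP-D3(BJ)/def2-SVP, in electronic energy in the gas phase, raises the barrier, counted from the separated molecules, by 2.2 kcal/mol.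

Now the barriers themselves, in the same order. The geometry's own level gives a barrier of 29.7 kcal/mol in electronic energy above the separated molecules at B3LYP-D3(BJ)/def2-SVP in the gas phase. Next in line stands a barrier of 31.7 kcal/mol in electronic energy above the separated molecules at B3LYP-D3(BJ)/6-31G(d)//B3LYP-D3(BJ)/def2-SVP in the gas phase. Then comes a barrier of 23.3 kcal/mol in electronic energy above the separated molecules at PBE0-D3(BJ)/def2-SVP//B3LYP-D3(BJ)/def2-SVP in the gas phase. The following single point yields a barrier of 28.2 kcal/mol in electronic energy above the separated molecules at ωB97X-D/def2-SVP//B3LYP-D3(BJ)/def2-SVP in the gas phase. After it the calculation has a barrier of 32.4 kcal/mol in electronic energy above the separated molecules at M06-2X/6-311+G(d,p)//B3LYP-D3(BJ)/def2-SVP in the gas phase. Closing the row is a barrier of 31.9 kcal/mol in electronic energy above the separated molecules at ωB97M-V/def2-TZVP//B3LYP-D3(BJ)/def2-SVP in the gas phase.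

The last question concerns the two ends of the step, taken in the same order of levels. The geometry's own level gives a -54.1 kcal/mol reaction energy in electronic energy between the separate, relaxed molecules of the two sides at B3LYP-D3(BJ)/def2-SVP in the gas phase. Next in line stands a -54.2 kcal/mol reaction energy in electronic energy between the separate, relaxed molecules of the two sides at B3LYP-D3(BJ)/6-31G(d)//B3LYP-D3(BJ)/def2-SVP in the gas phase. Then comes a -58.7 kcal/mol reaction energy in electronic energy between the separate, relaxed molecules of the two sides at PBE0-D3(BJ)/def2-SVP//B3LYP-D3(BJ)/def2-SVP in the gas phase. The following single point yields a -55.8 kcal/mol reaction energy in electronic energy between the separate, relaxed molecules of the two sides at ωB97X-D/def2-SVP//B3LYP-D3(BJ)/def2-SVP in the gas phase. After it the calculation has a -49.6 kcal/mol reaction energy in electronic energy between the separate, relaxed molecules of the two sides at M06-2X/6-311+G(d,p)//B3LYP-D3(BJ)/def2-SVP in the gas phase. Closing the row is a -50.5 kcal/mol reaction energy in electronic energy between the separate, relaxed molecules of the two sides at ωB97M-V/def2-TZVP//B3LYP-D3(BJ)/def2-SVP in the gas phase.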